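`O=[C:5]=[CH:6]C(F)(F)F.CC(C)(C)OC[CH:8]=[O:9]`

The trifluoromethyl group and one hydrogen stand on C6 of the ketene `O=[C:5]=[CH:6]C(F)(F)F`, and C5, its neighbour, carries the terminal oxygen. In the aldehyde `CC(C)(C)OC[CH:8]=[O:9]`, C8 holds one hydrogen and a methylene group. That methylene group leads through an ether oxygen to a tert-butyl group, and O9 is the carbonyl oxygen. The step as a whole is `O=[C:5]=[CH:6]C(F)(F)F.CC(C)(C)OC[CH:8]=[O:9]>>CC(C)(C)OC[C@@H:8]1[C@@H:6](C(F)(F)F)[C:5](=O)[O:9]1`. As drawn, from left to right, this step is a [2+2] cycloaddition of a ketene with a carbonyl compound to a beta-lactone. The new bonds are C6-C8 and C5-O9; C6-C5 drops to a single bond and C8-O9 drops to a single bond.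

How high should the climb be, and how much energy should the step release? The forecaster reasoned that the trifluoromethyl group would make C5 more electrophilic and would stabilize negative charge at C6. That should lower the barrier. The forecaster judged the uncatalysed aldehyde to be a modest nucleophile. It reasoned that the gas phase would support the charge separation poorly. The forecaster concluded that the barrier would lie somewhat above that of a catalysed case. The forecaster expected a strongly exothermic step from replacing two pi bonds by two sigma bonds. It expected the four-membered ring to take back part of that gain. It thought the lactone should still lie below the separated reactants.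

How high is the barrier in the calculation? Energies are given in electronic energy at ωB97M-V/def2-TZVP//B3LYP-D3(BJ)/def2-SVP in the gas phase, unless something else is named, and a barrier is counted from the separated molecules. The climb to the saddle point comes out as a 23.1 kcal/mol barrier in electronic energy above the separated molecules at ωB97M-V/def2-TZVP//B3LYP-D3(BJ)/def2-SVP in the gas phase. For this quantity, the blind forecast of 23.0 kcal/mol for the barrier in electronic energy above the separated molecules at ωB97M-V/def2-TZVP//B3LYP-D3(BJ)/def2-SVP in the gas phase was 0.1 kcal/mol too low, which counts as a hit.

From where else can the count start? The two partners also form a complex, and the minimum at the reactant end of the path offers a second zero. That zero gives a 28.9 kcal/mol barrier in electronic energy above the complex of the two partners at ωB97M-V/def2-TZVP//B3LYP-D3(BJ)/def2-SVP in the gas phase.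

What do other levels make of the same geometries? The barrier in electronic energy above the separated molecules in the gas phase, always with the saddle point and the minima on both sides as optimised at B3LYP-D3(BJ)/def2-SVP, comes to 19.0 kcal/mol at B3LYP-D3(BJ)/def2-SVP, 24.4 kcal/mol at M06-2X/6-311+G(d,p), 16.4 kcal/mol at PBE0-D3(BJ)/def2-SVP and 23.1 kcal/mol at ωB97M-V/def2-TZVP. Next come the shifts against the geometry's own level. In one direction, set against B3LYP-D3(BJ)/def2-SVP, M06-2X/6-311+G(d,p)//B3LYP-D3(BJ)/def2-SVP raises the barrier, counted from the separated molecules, by 5.4 kcal/mol, both in electronic energy in the gas phase. In the other direction, set against B3LYP-D3(BJ)/def2-SVP, PBE0-D3(BJ)/def2-SVP//B3LYP-D3(BJ)/def2-SVP lowers the barrier, counted from the separated molecules, by 2.6 kcal/mol, both in electronic energy in the gas phase.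

What does a surrounding continuum do to the barrier? With the first model, going from the gas phase to a conductor-like polarizable continuum model of acetonitrile at B3LYP-D3(BJ)/def2-SVP, in electronic energy, lowers the barrier, counted from the separated molecules, by 1.8 kcal/mol. In the second model of that medium, going from the gas phase to the SMD (solvation model based on density) continuum model of acetonitrile at B3LYP-D3(BJ)/def2-SVP, in electronic energy, lowers the barrier, counted from the separated molecules, by 2.7 kcal/mol. For the other medium, going from the gas phase to a conductor-like polarizable continuum model of toluene at B3LYP-D3(BJ)/def2-SVP, in electronic energy, moves the barrier, counted from the separated molecules, by 0.9 kcal/mol, which counts as about the same. In its second model, going from the gas phase to the SMD (solvation model based on density) continuum model of toluene at B3LYP-D3(BJ)/def2-SVP, in electronic energy, moves the barrier, counted from the separated molecules, by 0.8 kcal/mol, which counts as about the same.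

Where does the step lead? The step ends on a reaction energy in electronic energy between the minima at the two ends of the path at B3LYP-D3(BJ)/def2-SVP in the gas phase that comes to -26.5 kcal/mol. Next stands a reaction energy in electronic energy between the minima at the two ends of the path at ωB97M-V/def2-TZVP//B3LYP-D3(BJ)/def2-SVP in the gas phase that comes to -27.7 kcal/mol. The calculation also holds a reaction energy in electronic energy between the separate, relaxed molecules of the two sides at ωB97M-V/def2-TZVP//B3LYP-D3(BJ)/def2-SVP in the gas phase that comes to -36.1 kcal/mol. The blind forecast of -26.0 kcal/mol for the reaction energy in electronic energy between the separate, relaxed molecules of the two sides at ωB97M-V/def2-TZVP//B3LYP-D3(BJ)/def2-SVP in the gas phase was 10.1 kcal/mol too high.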